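`[N-:5]=[N+:6]=[O:3].CCOC(=O)[C:1]#[CH:4]`

Which bonds does this step make and unmake, and what stands on each of its two sides? The ring of atoms in which the bonds change holds five atoms, O3, N6, N5, C1 and C4, and the step as drawn is `[N-:5]=[N+:6]=[O:3].CCOC(=O)[C:1]#[CH:4]>>CCOC(=O)[c:1]1[n:5][n:6][o:3][cH:4]1`. As drawn, from left to right, this step is a 1,3-dipolar cycloaddition of nitrous oxide to an alkyne.

On the left stand two molecules. Nitrous oxide is a chain of three atoms, drawn with double bonds N5-N6 and N6-O3, a formal negative charge on the end atom N5 and a formal positive charge on the middle atom N6. The other molecule is ethyl propiolate, an alkyne whose triple bond joins C1 and C4. The ethyl ester group stands on C1, and C4 carries a hydrogen atom. On the right stands one molecule, the closed ring, drawn with no formal charges and with the ester group and the hydrogen atom on its two carbon atoms. Two bonds form: O3-C4 joins the oxygen end of the chain to the carbon bearing hydrogen, and N5-C1 joins the nitrogen end to the carbon bearing the ester group. O3-N6 drops to a single bond. C4-C1, triple on the left, is no longer triple in the ring.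

Both reaction energies are differences between the separate, relaxed molecules of the two sides, product side less reactant side; everything here is at B3LYP-D3(BJ)/def2-SVP in the gas phase, the geometries and harmonic frequencies too; throughout this class two molecules become one. The electronic reaction energy of this step, -48.4 kcal/mol, becomes -45.1 kcal/mol with zero-point energy: the correction amounts to +3.3 kcal/mol. Zero-point energy is what vibrations hold even at absolute zero, and the correction is its change from the reactant side to the product side; two molecules end as one, so free motion has turned into further vibrations, and the product side holds more zero-point energy. For the 30,156 computed steps of whatever class in which two molecules become one, the largest with 28 non-hydrogen atoms, +4.5 kcal/mol is the median correction, and from +3.4 kcal/mol to +5.6 kcal/mol lie four in five; a step of an unknown class can go by the rule by the count of molecules: add 4.5 kcal/mol to its electronic reaction energy, with a margin of 1.1 kcal/mol. That count is mostly of cycloadditions, though, and a whole class of any kind can lie outside its margin. The 119 steps counted for this class have their median correction at +3.6 kcal/mol, and four in five of the corrections lie between +3.3 kcal/mol and +3.8 kcal/mol; this step's own correction lies at the lower end of that range. On a further step of the class the estimate of the reaction energy with zero-point energy is its electronic reaction energy plus 3.6 kcal/mol, with a margin of 0.3 kcal/mol, that range's farthest reach from its median, which covers at least four in five of the counted steps; neither margin says how accurate a reaction energy is at this level: each measures the spread of the correction. This step by the count of molecules: -43.9 kcal/mol, against -45.1 kcal/mol from the calculation, a gap of 1.2 kcal/mol, outside the count's margin of 1.1 kcal/mol. With the class's median instead, -48.4 kcal/mol plus 3.6 kcal/mol makes -44.8 kcal/mol, 0.3 kcal/mol away from the computed -45.1 kcal/mol, inside the class's margin of 0.3 kcal/mol; of the two the class's rule lands nearer.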